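Look at the structures with me, with nothing else in hand. The forecaster thought at once of a carbene insertion into a carbon-hydrogen bond, run backwards. What do the drawings say? The reactant is `OC[CH2:7][C@H:8]1C[O:4]1`, a three-membered ring of two carbons and O4, with a hydroxyethyl chain attached at C8. The products are `C1[O+:4]=[C-:8]1` and `OC[CH3:7]`. To get from one side to the other, C7-C8 breaks, C8-H8 breaks, and C7-H8 forms. The atoms C7, C8 and H8 make a ring of three at the transition state. C8 ends up with two neighbours only, both of them inside the small ring, and the drawing gives it a formal negative charge next to a positive O4.

How did the reasoning go on from there? The forecaster reasoned that the ring fragment left behind should be a very high-energy species, helped only somewhat by donation from the ring oxygen. It reasoned that the ethanol side would offer nothing to offset that cost. The forecaster argued that two bonds would be traded for one new bond and a lone pair, so that the fragmentation should cost a great deal of energy. The forecaster assumed that the reverse insertion would need only a small climb, so the forward barrier was expected to sit just above the reaction energy. From a barrier of that origin the forecaster inferred that the transition state should lie close to the products. C7-H8 was therefore expected to be fairly short already at the saddle point, somewhat stretched against a normal carbon-hydrogen bond. C8-H8 was expected to be stretched further than that, on its way to cleavage. The hydroxyl group was expected to stay a spectator.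

Now to the calculation, and you should start with the geometry. At the outset it gives C8-H8 at 1.10 Å at the reactant end of the path and C7-C8 at 1.52 Å. The saddle point shows 1.56 Å for C7-H8 and 1.14 Å for C8-H8 and 2.23 Å for C7-C8 at the transition state. Which motion carries the molecule over the top? The calculation finds a single imaginary frequency of 1103i cm-1, and of the stretching of the three forming and breaking bonds in the imaginary mode, C7-H8 makes up 89%.

How far have the bonds changed at that point? A word on the bookkeeping: charges are IAO charges and bond orders are Wiberg bond orders in the IAO basis, at B3LYP-D3(BJ)/def2-SVP. On that scale, the three forming and breaking bonds have made 24% of their change in bond order on average at the transition state. The ring bond to oxygen deserves a look as well, and the calculation gives a bond order of 1.07 for C8-O4. As for the course of the path, along the path the bonds change in one stage.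

Only now do you need energies, and the convention is this: unless something else is named, an energy here is an electronic energy at ωB97M-V/def2-TZVP on geometries from B3LYP-D3(BJ)/def2-SVP in the gas phase, and a barrier is counted from the minimum at the reactant end of the path. The calculation gives a barrier of 93.7 kcal/mol in electronic energy above the minimum at the reactant end of the path at ωB97M-V/def2-TZVP//B3LYP-D3(BJ)/def2-SVP in the gas phase. For the step as a whole it gives a reaction energy of 55.5 kcal/mol in electronic energy between the minima at the two ends of the path at ωB97M-V/def2-TZVP//B3LYP-D3(BJ)/def2-SVP in the gas phase. At this level the barrier sits further above the reaction energy than the forecaster expected, so the reverse insertion needs a larger climb than was assumed.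

What became of the guesses, one by one? On the height of the climb: the blind forecast of 95.0 kcal/mol for the barrier in electronic energy above the minimum at the reactant end of the path at ωB97M-V/def2-TZVP//B3LYP-D3(BJ)/def2-SVP in the gas phase came out 1.3 kcal/mol too high, which counts as a hit. On where the saddle point lies along the path: the blind forecast that the transition state would be late does not hold: the saddle point is early. On the new bond to hydrogen: the blind forecast of 1.28 Å for C7-H8 at the transition state came out 0.28 Å too short. On the old bond to hydrogen: the forecast of 1.40 Å for C8-H8 came out 0.26 Å too long.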